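The bonds to make and break carry their atom labels here: `CO[C:8]1=[C:3](C(F)(F)F)[CH2:2][N:9]=[N:1][CH2:4]1>>CO[C:8]([C:3](C(F)(F)F)=[CH2:2])=[CH2:4].[N:9]#[N:1]`. The step drawn here, read from left to right, is a retro-Diels-Alder loss of dinitrogen from a 3,6-dihydropyridazine to a diene.

One molecule goes in and two come out. The reactant `CO[C:8]1=[C:3](C(F)(F)F)[CH2:2][N:9]=[N:1][CH2:4]1` is a ring of six atoms, running C8, C3, C2, N9, N1, C4 and back to C8. It holds two double bonds, C3-C8 between two carbons and N1-N9 between two nitrogens. The methylene carbons link these two pairs on either side: C2 joins C3 to N9, and C4 joins C8 to N1. C2 and C4 each bear two hydrogens and no other group. C8 carries a methoxy group through its oxygen, and C3 carries a trifluoromethyl group. N1 and N9 carry no substituent at all.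

Two bonds break, C2-N9 and C4-N1. These are the two ring bonds from carbon to nitrogen, and with them the ring is gone. No pair of atoms is joined that was not joined already; the other changes are changes of bond order between neighbours. C2-C3 rises to a double bond, and C8-C4 rises to a double bond. C3-C8 drops to a single bond. N1-N9 rises to a triple bond. None of the bonds to the methoxy group or the trifluoromethyl group changes.

What leaves is dinitrogen, `N#N`. What stays is the open-chain diene `[CH2:4]=[C:8](OC)[C:3](=[CH2:2])C(F)(F)F`, with methylene ends at C2 and C4 and no nitrogen left on either.

Barriers from the reactant at its lowest located minimum, in electronic energy, in the gas phase, on geometries optimised at B3LYP-D3(BJ)/def2-SVP. 10.1 kcal/mol at B3LYP/def2-SVP, 10.4 kcal/mol at B3LYP-D3(BJ)/def2-SVP: this step's barrier moves by +0.3 kcal/mol between the two. The class's own record, 326 steps computed alike: a median move of -0.2 kcal/mol, eight of ten from -0.8 kcal/mol to +0.4 kcal/mol: this step lies inside that span. A small median move, -0.2 kcal/mol: on a next step of this class computed alike allow for 0.6 kcal/mol around the barrier at B3LYP/def2-SVP with the median added: so near the sum came to the barrier at B3LYP-D3(BJ)/def2-SVP in eight of ten or more of these steps. On this step itself 10.1 kcal/mol with the median added gives 9.9 kcal/mol, 0.5 kcal/mol from the 10.4 kcal/mol at B3LYP-D3(BJ)/def2-SVP: within that allowance.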